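The forecaster had the two drawn structures, the list of bonds that change, the level and the medium, and it had no number from the calculation. Partner A is `[H]/[N:2]=[O+:6]/[NH-:8]`, which bears N2, O6 and N8, and partner B is `C=[C:9]=[C:1]=C`, which bears C1 and C9. In partner A the chain runs N2, O6, N8, with a positive charge drawn on O6 and a negative charge drawn on N8, and each nitrogen carries one hydrogen. Partner B is a chain of four carbons joined by three double bonds, with C1 and C9 as its two inner carbons and a methylene end on each. The bond between N8 and C9 and the bond between N2 and C1 are the two that form. The product is a ring of five atoms, C1, N2, O6, N8 and C9, with a methylene end on each of the two ring carbons.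

The forecaster judged partner A to be the nucleophilic partner. It reasoned that C1 and C9 were equivalent, so any difference between the two new bonds would have to come from partner A. The forecaster mistook the formally anionic N8 for the stronger nucleophile, though the two nitrogens are equivalent by resonance, and expected it to lead. On that reasoning, N8-C9 should be noticeably shorter at the transition state than N2-C1, and the forecaster guessed a separate length for each. The forecaster reasoned that two new carbon-nitrogen bonds and the loss of the charge separation in partner A would release a great deal of energy. It expected an early, reactant-like transition state with long forming bonds. It also expected partner B to distort easily, and it guessed a figure for the barrier above the complex of the two partners.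

The first thing to look at is the geometry of the saddle point. The optimised structure has an N8-C9 distance of 2.36 Å at the transition state, and the forecast of 2.05 Å for N8-C9 was 0.31 Å too short. Across the ring-to-be it has an N2-C1 distance of 2.36 Å, and the forecast of 2.35 Å for N2-C1 was 0.01 Å too short, which counts as a hit. N8-C9 at the transition state, 2.36 Å, and N2-C1, 2.36 Å, are about the same. The finished ring carries an N8-C9 distance of 1.41 Å at the product end of the path and an N2-C1 distance of 1.41 Å.

Distances are one measure of a bond in the making, and bond orders are the other. Bond orders are Wiberg bond orders in the IAO basis and charges are IAO charges, at B3LYP-D3(BJ)/def2-SVP. At the saddle point the two new bonds carry an N8-C9 bond order of 0.22 at the transition state and an N2-C1 bond order of 0.22. The bonds already present stand at an N8-O6 bond order of 1.26, an N2-O6 bond order of 1.26 and a C1-C9 bond order of 1.78. The two forming bonds have made 20% of their change in bond order on average. The path has a single stage, and along the path N8-C9 and N2-C1 change together. The blind forecast that the transition state would be early holds: this is an early transition state.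

That leaves the energies. What follows is electronic energy at ωB97M-V/def2-TZVP on geometries from B3LYP-D3(BJ)/def2-SVP in the gas phase wherever nothing else is named, with each barrier counted from the complex of the two partners. Over the whole step the calculation reaches a reaction energy in electronic energy between the minima at the two ends of the path at ωB97M-V/def2-TZVP//B3LYP-D3(BJ)/def2-SVP in the gas phase that comes to -88.8 kcal/mol. Reaching the saddle point means deforming both molecules: the electronic distortion energy of partner B at B3LYP-D3(BJ)/def2-SVP in the gas phase, 7.8 kcal/mol, is larger than that of partner A, 4.5 kcal/mol. The contact between them brings an electronic interaction energy of -7.2 kcal/mol between the two distorted partners at the transition state at B3LYP-D3(BJ)/def2-SVP in the gas phase. On the orbital side, the gap from the HOMO of partner B to the LUMO of partner A at B3LYP-D3(BJ)/def2-SVP, 4.1 eV, is smaller than the gap from the HOMO of partner A to the LUMO of partner B at B3LYP-D3(BJ)/def2-SVP, 5.3 eV. Judged by these gaps at this level, the guess that partner A would be the nucleophilic partner does not hold. The last question is the height of the climb. On the geometries optimised at B3LYP-D3(BJ)/def2-SVP, the saddle point's and those of the minima on both sides, the barrier in electronic energy above the complex of the two partners in the gas phase comes to 6.7 kcal/mol at B3LYP-D3(BJ)/def2-SVP, 8.3 kcal/mol at M06-2X/def2-TZVP and 7.9 kcal/mol at ωB97M-V/def2-TZVP. The blind forecast of 8.0 kcal/mol for the barrier in electronic energy above the complex of the two partners at ωB97M-V/def2-TZVP//B3LYP-D3(BJ)/def2-SVP in the gas phase was 0.1 kcal/mol too high, which counts as a hit.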